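I begin with the bonds in `[O-:4][C:7](CNC(c1c(=O)oc2c(c1)cccc2OC)=O)=O.C[CH2:6][Br:1]>>O=C(NC[C:7]([O:4][CH2:6]C)=O)c1cc2cccc(OC)c2oc1=O.[Br-:1]`: O4-C6 forms and C6-Br1 breaks. The change drawn is a substitution of halide by a carboxylate. O4 bears the negative charge of the substrate, at the carboxylate end of the side chain on the ring system. C6 is the methylene carbon of the bromoethane, and Br1 is bonded to it. In the products O4 is bonded to C6, an ester group stands at the end of the chain, and Br1 is a bromide ion. I have the two sides, with the saddle point between them. Three questions remain. How high is the saddle point? Which kind of energy am I quoting? From which zero do I count? I take them one at a time.

For the energies, gas-phase electronic energy is meant, measured from the separated molecules, save where noted. Both energies and geometries were taken from OrbMol v2 (a neural network potential). For this step I write down a 2.6 kcal/mol barrier in electronic energy above the separated molecules. That answers the height in the bare kind of energy. Now I change the kind. The treatment of low modes after Grimme gives each vibration an entropy between that of a harmonic oscillator and that of a free rotor, closer to the rotor the softer the vibration, while zero-point energy and enthalpy stay harmonic. The barrier counted from the isolated molecules grows by 12.8 kcal/mol when free energy (Grimme's treatment of low modes, 1 atm and 298 K) is used instead of electronic energy. I note the new figure as a 15.4 kcal/mol barrier in free energy above the separate molecules. The path started from one starting conformer.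

Now I turn to the zero. The two partners offer me two choices: the molecules apart, or the two held together in one minimum on the reactant side. Counting from the partners' complex instead of the separate molecules adds 12.9 kcal/mol to the electronic barrier. The same saddle point now carries a 15.5 kcal/mol barrier in electronic energy above the complex of the two partners. Beside it I place a 16.5 kcal/mol barrier in free energy above the partners' complex. The potential approximates ωB97M-V/def2-TZVPD.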